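`[NH:1]([C:6](=[O:5])[CH2:7][N:3]1CCCC1)[c:4]1cccnc1C(=O)Nc1sccn1`

We begin with the rings: a pyridine ring, a thiazole ring and a pyrrolidine ring, strung together by amide links. The pyridine carbon beside the ring nitrogen carries a carbonyl group, and the amide nitrogen on that carbonyl bonds to the thiazole ring at the carbon between its nitrogen and its sulfur. The neighbouring pyridine carbon, C4, carries the other amide through N1, and beyond its carbonyl carbon C6 a methylene group, C7, leads to N3, the nitrogen of the pyrrolidine ring. Let us put it on the board: `[NH:1]([C:6](=[O:5])[CH2:7][N:3]1CCCC1)[c:4]1cccnc1C(=O)Nc1sccn1`.

The motion is a turn around the carbon-nitrogen bond of an N-aryl amide. On the carbon end of that axis, C6 holds O5 and C7; on the nitrogen end, N1 holds H1 and the pyridine carbon C4. The energies and coordinates come from OrbMol v2, a neural network potential.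

The drawing leaves several things open, and we list them before reading anything off. Which atom shares the side of O5 at each end of the turn? What becomes of the length of C6-N1 on the way up? Does N1 keep its bonds in a single plane at the top? Do the neighbouring bonds, C6-C7 and N1-C4, stay put? Which way does the pyrrolidine arm swing? And what does the passage cost?

We take the shape first. The side of O5 is held by C4 in the starting form and by H1 in the final form. The torsion O5-C6-N1-H1 moves from about 180° in the starting form to 70° at the top of the barrier and to about 20° in the final form. In the starting form the torsion angle O5-C6-N1-C4 is about 0°, at the top of the barrier -75°, in the final form about -170°. At the top of the barrier C4 and H1 straddle the carbonyl plane and lean toward O5.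

Our eyes go next to the axis and the atoms on it. In the starting form C6-N1 is 1.37 Å, at the top of the barrier 1.44 Å, in the final form 1.39 Å. The sum of the three bond angles at N1 goes from 360° in the starting form to about 350° at the top of the barrier and to 359° in the final form. In the starting form C6-O5 is 1.21 Å, at the top of the barrier 1.20 Å, in the final form 1.21 Å. C6-C7 runs from 1.53 Å through 1.52 Å at the top of the barrier to 1.53 Å.

Then we look at the bonds on either side of the axis. C6-C7 turns as well on the way. The torsion O5-C6-C7-N3 goes from about -10° in the starting form to 2° at the top of the barrier and to about 50° in the final form. N1-C4 turns as well on the way.

The potential was trained to match ωB97M-V with def2-TZVPD. With the shape on the board, we write the energies beside it, along the same path.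

Energies are gas-phase electronic energy, counted from the starting form. The path crests at a saddle point 15.5 kcal/mol above the start. The barrier rests on one starting conformer. We follow the path on to its end. The step ends 9.2 kcal/mol above its start. The profile also carries a return barrier of 6.3 kcal/mol. Only one of the two paths over the top was followed.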